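Student: Which bonds have to be made and broken in `CC(C)/[CH:4]=[S+:6]/[O-:1].O=[N+]([O-])c1cccc([C:2]#[CH:3])c1>>CC(C)[C@H:4]1[S:6][O:1][C:2](c2cccc([N+](=O)[O-])c2)=[CH:3]1`?

Tutor: Two bonds have to be made, C4-C3 and O1-C2, and no pair of bonded atoms comes apart. As drawn, from left to right, this step is a 1,3-dipolar cycloaddition of a sulfine (a thiocarbonyl oxide) to an alkyne. This sulfine has two forms, and this step starts from the one with the larger group on carbon across from the oxygen; its barrier and reaction energy count from that form alone.

Take the sulfine `CC(C)/[CH:4]=[S+:6]/[O-:1]` atom by atom. Its reacting chain of three atoms runs C4, S6, O1. C4 is double-bonded to S6 and also holds one hydrogen and an isopropyl group. S6 carries a formal positive charge, and O1, singly bonded to S6, carries a formal negative charge.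

The alkyne `[CH:3]#[C:2]c1cccc([N+](=O)[O-])c1` is terminal: C3 bears a hydrogen, and C2, triple-bonded to C3, bears a benzene ring. That benzene ring has a nitro group meta to the alkyne.

Now read the product `CC(C)[C@@H:4]1[CH:3]=[C:2](c2cccc([N+](=O)[O-])c2)[O:1][S:6]1`. Its five-membered ring runs C4, S6, O1, C2, C3 and back to C4. The new bond C4-C3 joins the sulfine carbon to the terminal alkyne carbon. The new bond O1-C2 joins the sulfine oxygen to the alkyne carbon that bears the nitrophenyl ring. C4-S6 drops to a single bond, and C3-C2 is drawn as a double bond in the ring. S6 and O1 carry no formal charge in the product. C4 is a stereocentre, drawn with one configuration, and its four partners are hydrogen, the isopropyl group, S6 and C3.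

Barriers are heights above the separated molecules; the level is B3LYP-D3(BJ)/def2-SVP throughout, and the kind of energy is electronic; a solvent model enters by single points alone, on the geometries optimised in the gas phase. The barrier of this step is 9.1 kcal/mol in the gas phase, 10.1 kcal/mol in a conductor-like polarizable continuum model of toluene: the change of medium shifts the barrier by +1.0 kcal/mol. In the class as counted, 695 steps, the same change of medium shifts the barrier by +1.7 kcal/mol in the median, and by +0.9 kcal/mol to +2.3 kcal/mol in eight of ten; this step is one of the counted; it lies within that span. Should a further step of the class come up, its barrier in the gas phase plus 1.7 kcal/mol stands for the one in the conductor-like model of toluene, the margin being 0.8 kcal/mol (so far does the span reach from its median); the margin tells how well the one medium's barrier can stand in for the other's, nothing on the continuum model's accuracy. Taking this step as the case, 9.1 kcal/mol plus 1.7 kcal/mol is 10.8 kcal/mol, beside 10.1 kcal/mol computed in the conductor-like model of toluene, a distance of 0.7 kcal/mol, inside the margin; with nothing added the gap would be 1.0 kcal/mol. The def2-SVP basis is too small for the bonds of oxidised sulfur. B3LYP-D3(BJ)/def2-SVP puts this step's gas-phase barrier too low: on the same geometries ωB97M-V/def2-TZVP gives 20.3 kcal/mol.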